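`C[N-:3][N+:2]#[C:9]C(F)(F)F.C[C:7](C)=[S:4]`

Let us start with the ring of five atoms in which the bonds change: N3, N2, C9, S4 and C7. On the board we have `C[N-:3][N+:2]#[C:9]C(F)(F)F.C[C:7](C)=[S:4]>>C[N:3]1[N:2]=[C:9](C(F)(F)F)[S:4][C:7]1(C)C`. As drawn, from left to right, this step is a 1,3-dipolar cycloaddition of a nitrile imine to a thiocarbonyl group. Of the two molecules, partner A is `C[N-:3][N+:2]#[C:9]C(F)(F)F`, which bears N2, N3 and C9, and partner B is `C[C:7](C)=[S:4]`, which bears S4 and C7.

Let us walk round the ring. Partner A brings a chain of three atoms, with N2 in the middle and N3 and C9 at its ends. Partner B brings two atoms, S4 and C7, joined by a double bond. Two bonds form: C9-S4 at one end of the chain and N3-C7 at the other. In the drawn product, S4-C7 is a single bond and C9-N2 a double bond. N3-N2 is drawn single on both sides, and what happens to it is a question for the calculation.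

Now the neighbours of these atoms. C9 carries the trifluoromethyl group, N3 carries a methyl group and the formal negative charge, N2 carries the formal positive charge, and C7 carries two methyl groups. The product shows no formal charges at all.

That leaves several questions open on the board. Do the two new bonds grow in step, or does one run on while the other waits? Where between the two ends of the path does the saddle point lie? What does each partner pay to get there?

We begin with the distances. The optimised structure has C9-S4 at 2.41 Å and N3-C7 at 2.99 Å at the transition state. The finished ring has a C9-S4 distance of 1.78 Å at the product end of the path and an N3-C7 distance of 1.49 Å.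

Distances alone leave us short of a measure of progress. We turn to bonding, and the bond orders are of Wiberg's kind, in the IAO basis, at B3LYP-D3(BJ)/def2-SVP. The saddle point shows a C9-S4 bond order of 0.28 at the transition state and an N3-C7 bond order of 0.08. Its old bonds stand at a C9-N2 bond order of 1.95, an S4-C7 bond order of 1.70 and an N3-N2 bond order of 1.56. As for the new pair, C9-S4 stands at 26% of its change in bond order, and N3-C7 stands at 8% of its change in bond order. At the transition state, C9-S4 is further along than N3-C7, with a synchronicity of 0.48 at the transition state. Across the pair, the two forming bonds have made 17% of their change in bond order on average at the transition state, and the transition state is early.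

Which way do the electrons go? We can pair each partner's occupied orbital with the other's empty one, and of these two pairings, the gap from the HOMO of partner B to the LUMO of partner A at B3LYP-D3(BJ)/def2-SVP, 4.4 eV, is smaller than the gap from the HOMO of partner A to the LUMO of partner B at B3LYP-D3(BJ)/def2-SVP, 5.2 eV.

Energies come in now, and energies are given in electronic energy at PBE0-D3(BJ)/def2-TZVP//B3LYP-D3(BJ)/def2-SVP in the gas phase, unless something else is named, and a barrier is counted from the separated molecules. What does it cost to bend each partner into shape? Here the electronic distortion energy of partner A at B3LYP-D3(BJ)/def2-SVP in the gas phase, 6.5 kcal/mol, is larger than that of partner B, 0.3 kcal/mol. Against that bill stands an electronic interaction energy of -11.7 kcal/mol between the two distorted partners at the transition state at B3LYP-D3(BJ)/def2-SVP in the gas phase.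

How high is the saddle point, then? The calculation gives a -1.7 kcal/mol barrier in electronic energy above the separated molecules at PBE0-D3(BJ)/def2-TZVP//B3LYP-D3(BJ)/def2-SVP in the gas phase. Beside it stands a 1.9 kcal/mol barrier in electronic energy above the complex of the two partners at PBE0-D3(BJ)/def2-TZVP//B3LYP-D3(BJ)/def2-SVP in the gas phase. Counted from the separated molecules this barrier is negative: the two first bind to a complex 3.6 kcal/mol below them, and the saddle point still lies below where they started.

And where does the step end? The closed ring comes with a -67.6 kcal/mol reaction energy in electronic energy between the separate, relaxed molecules of the two sides at PBE0-D3(BJ)/def2-TZVP//B3LYP-D3(BJ)/def2-SVP in the gas phase.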